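`CC(=O)c1cc[n:6]cc1.C[CH2:5][Br:3]`

The first molecule is a six-membered ring with one nitrogen atom in it. N6 is that ring nitrogen, with only its two ring carbons attached, and the acetyl group sits on the ring carbon straight across from it. C5 is the methylene carbon of ethyl bromide, carrying a methyl group and Br3. Both partners are neutral as drawn.

Written out, the step is `CC(=O)c1cc[n:6]cc1.C[CH2:5][Br:3]>>CC(=O)c1cc[n+:6]([CH2:5]C)cc1.[Br-:3]`. The new bond is N6-C5, and C5-Br3 breaks. N6 ends with a positive formal charge, and Br3 leaves as bromide.

The step drawn here, read from left to right, is a Menshutkin-type alkylation of an azine at nitrogen by an alkyl halide.

From the structures one would expect the acetyl group to pull density out of the lone pair on N6. The forecaster reasoned that this would make N6 a poorer nucleophile and raise the barrier. The forecaster judged C5 accessible and expected bromide to be a good leaving group. A polar medium should help the charge separation at the saddle point, and it should help the finished ions even more. From these points the forecaster inferred a value for the barrier. For the overall step it expected a gain in energy from the neutral molecules to the separate ions, and it thought the electron-poor ring would trim that gain.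

Time to go from the structures to the energies. What follows is electronic energy at ωB97M-V/def2-TZVP on geometries from B3LYP-D3(BJ)/ma-def2-SVP (with p functions on hydrogen) in a conductor-like polarizable continuum model of acetonitrile wherever nothing else is named, with each barrier counted from the separated molecules; the geometries were optimised in that medium too.

The climb to the saddle point comes out as a barrier of 17.7 kcal/mol in electronic energy above the separated molecules at ωB97M-V/def2-TZVP//B3LYP-D3(BJ)/ma-def2-SVP (with p functions on hydrogen) in a conductor-like polarizable continuum model of acetonitrile. The blind forecast of 24.0 kcal/mol for the barrier in electronic energy above the separated molecules at ωB97M-V/def2-TZVP//B3LYP-D3(BJ)/ma-def2-SVP (with p functions on hydrogen) in a conductor-like polarizable continuum model of acetonitrile was 6.3 kcal/mol too high.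

That is one saddle point, and the other kinds of energy are still to go through, starting from that bare electronic figure. Zero-point energy is the first correction, and with it the calculation has a barrier of 17.8 kcal/mol in electronic energy with zero-point energy above the separated molecules at ωB97M-V/def2-TZVP//B3LYP-D3(BJ)/ma-def2-SVP (with p functions on hydrogen) in a conductor-like polarizable continuum model of acetonitrile. Enthalpy comes next, at a barrier of 18.3 kcal/mol in enthalpy above the separated molecules at ωB97M-V/def2-TZVP//B3LYP-D3(BJ)/ma-def2-SVP (with p functions on hydrogen) in a conductor-like polarizable continuum model of acetonitrile. For free energy the saddle point stands at a barrier of 27.4 kcal/mol in free energy (harmonic, 1 atm) above the separated molecules at ωB97M-V/def2-TZVP//B3LYP-D3(BJ)/ma-def2-SVP (with p functions on hydrogen) in a conductor-like polarizable continuum model of acetonitrile.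

The treatment of low modes after Grimme gives each vibration an entropy between that of a harmonic oscillator and that of a free rotor, closer to the rotor the softer the vibration, while zero-point energy and enthalpy stay harmonic. Under that scheme the same saddle point sits at a barrier of 29.4 kcal/mol in free energy (low modes after Grimme, 1 atm) above the separated molecules at ωB97M-V/def2-TZVP//B3LYP-D3(BJ)/ma-def2-SVP (with p functions on hydrogen) in a conductor-like polarizable continuum model of acetonitrile. Both free energies still have a standard state to choose. Switching the harmonic one gives a barrier of 25.5 kcal/mol in free energy (harmonic, 1 M) above the separated molecules at ωB97M-V/def2-TZVP//B3LYP-D3(BJ)/ma-def2-SVP (with p functions on hydrogen) in a conductor-like polarizable continuum model of acetonitrile. Switching the Grimme one gives a barrier of 27.5 kcal/mol in free energy (low modes after Grimme, 1 M) above the separated molecules at ωB97M-V/def2-TZVP//B3LYP-D3(BJ)/ma-def2-SVP (with p functions on hydrogen) in a conductor-like polarizable continuum model of acetonitrile.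

Everything so far counts from the separated molecules. The alternative zero is the complex of the two partners, the minimum at the reactant end of the path. Counted from the complex of the two partners the barrier in electronic energy at B3LYP-D3(BJ)/ma-def2-SVP (with p functions on hydrogen) in a conductor-like polarizable continuum model of acetonitrile is 1.8 kcal/mol higher than counted from the separated molecules. The depth of the complex is no sharp number here: in a double-zeta basis close partners borrow each other's basis functions, and that lowers both the complex and the transition state by a few kcal/mol against the separated molecules. Now the same saddle point again, with that complex as the zero.

Here the calculation has a barrier of 19.2 kcal/mol in electronic energy above the complex of the two partners at ωB97M-V/def2-TZVP//B3LYP-D3(BJ)/ma-def2-SVP (with p functions on hydrogen) in a conductor-like polarizable continuum model of acetonitrile. The free-energy counterpart is a barrier of 22.2 kcal/mol in free energy (harmonic, 1 atm) above the complex of the two partners at ωB97M-V/def2-TZVP//B3LYP-D3(BJ)/ma-def2-SVP (with p functions on hydrogen) in a conductor-like polarizable continuum model of acetonitrile. With Grimme's low modes the figure is a barrier of 20.4 kcal/mol in free energy (low modes after Grimme, 1 atm) above the complex of the two partners at ωB97M-V/def2-TZVP//B3LYP-D3(BJ)/ma-def2-SVP (with p functions on hydrogen) in a conductor-like polarizable continuum model of acetonitrile.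

Last, where the step leads. The path ends with a reaction energy in electronic energy between the minima at the two ends of the path at ωB97M-V/def2-TZVP//B3LYP-D3(BJ)/ma-def2-SVP (with p functions on hydrogen) in a conductor-like polarizable continuum model of acetonitrile that comes to -20.1 kcal/mol. The geometry calculation has a reaction energy in electronic energy between the minima at the two ends of the path at B3LYP-D3(BJ)/ma-def2-SVP (with p functions on hydrogen) in a conductor-like polarizable continuum model of acetonitrile that comes to -24.1 kcal/mol. The ions and neutrals on their own have a reaction energy in electronic energy between the separate, relaxed molecules of the two sides at ωB97M-V/def2-TZVP//B3LYP-D3(BJ)/ma-def2-SVP (with p functions on hydrogen) in a conductor-like polarizable continuum model of acetonitrile that comes to -15.9 kcal/mol. The blind forecast of -8.0 kcal/mol for the reaction energy in electronic energy between the separate, relaxed molecules of the two sides at ωB97M-V/def2-TZVP//B3LYP-D3(BJ)/ma-def2-SVP (with p functions on hydrogen) in a conductor-like polarizable continuum model of acetonitrile was 7.9 kcal/mol too high.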